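Which bonds are lost and which are new in `C[C:5]1(C)[CH:9]=[C:4](c2ccccn2)[CH:6]=[CH:7][S:2]1>>C[C:5](C)=[CH:9]/[C:4](c1ccccn1)=[CH:6]\[CH:7]=[S:2]`, and what stands at the reacting atoms?

Two methyl groups sit on C5, which is bonded to S2 and C9 and carries no hydrogen. A pyridine ring, joined through the carbon beside its nitrogen, sits on C4, which lies between C9 and C6. C9, C6 and C7 carry one hydrogen each, and S2 carries none.

As drawn, from left to right, this step is a six-electron ring opening of a 2H-thiopyran, in which the bond from sulfur to the saturated ring carbon breaks, to an open-chain thiocarbonyl compound with a cis middle double bond.

The reactant is a six-membered ring of one sulfur and five carbons. Inside it, C9-C4 and C6-C7 are drawn as double bonds, and S2 joins C7 by a single bond. The product is an open chain, with S2 at one terminus and C5 at the other. S2-C5 breaks. No bond forms between atoms that stand apart in the reactant. S2-C7 rises to a double bond. C5-C9 rises to a double bond. C4-C6 rises to a double bond. C9-C4 drops to a single bond. C6-C7 drops to a single bond. In the product, S2 has C7 as its sole neighbour, and C5 has C9 and the two methyl carbons as its neighbours.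

Both levels are run on one set of geometries, from B3LYP-D3(BJ)/def2-SVP; electronic energies in the gas phase are used throughout; each reaction energy is taken between the reactant and the product, each at its lowest located minimum. The reaction energy of this step is 10.7 kcal/mol at B3LYP/def2-SVP, 13.2 kcal/mol at B3LYP-D3(BJ)/def2-SVP; the shift is +2.5 kcal/mol. For this class (290 counted steps), the shift has its median at +2.7 kcal/mol; +1.4 kcal/mol to +4.0 kcal/mol holds eight of ten; this step, one of those counted, lies inside that span. With a further step of this class in hand, the reaction energy at B3LYP-D3(BJ)/def2-SVP is estimated as the one at B3LYP/def2-SVP plus 2.7 kcal/mol, usually to within 1.3 kcal/mol, as far as that span reaches from the median; what the margin covers is the shift's spread among the counted steps, not the error of either level. On this step: 10.7 kcal/mol plus 2.7 kcal/mol gives 13.4 kcal/mol; at B3LYP-D3(BJ)/def2-SVP the calculation gives 13.2 kcal/mol; 0.2 kcal/mol apart, inside the margin.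

How often such an estimate holds was counted on some computed cases of the class; for further cases it may hold less often.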